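Take nothing on trust, and begin with the drawing alone. The step as drawn is `Clc1cccc([N:6]=[N+:3]=[N-:1])c1.FC(F)(F)C[C:7]#[CH:9]>>FC(F)(F)C[c:7]1[n:6](-c2cccc(Cl)c2)[n:3][n:1][cH:9]1`. Look at the azide, `Clc1cccc([N:6]=[N+:3]=[N-:1])c1`. Its three nitrogens form an open chain: N6 carries a benzene ring with a chlorine at the meta position, N3 stands in the middle with a formal positive charge, and N1 stands at the free end with a formal negative charge and no group on it. Now the alkyne, `FC(F)(F)C[C:7]#[CH:9]`. C7 and C9 are joined by a triple bond as drawn. C7 carries a methylene group, and that methylene carries a trifluoromethyl group; C9 carries a single hydrogen. The product side says which atoms meet: N6 is bonded to C7, and N1 is bonded to C9. These are the two new bonds, and neither reactant holds them. The aryl ring on N6 and the methylene on C7 end up on neighbouring ring atoms, and the hydrogen stays on C9. The product as drawn holds a five-membered ring of three nitrogens and two carbons. The drawing fixes connections and nothing else; distances and energies must be asked for one at a time.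

As drawn, from left to right, this step is a 1,3-dipolar cycloaddition of an azide to an alkyne. What follows is electronic energy at B3LYP-D3(BJ)/def2-SVP in the gas phase, with each barrier counted from the complex of the two partners, wherever nothing else is named. Bond orders are Wiberg bond orders in the IAO basis and charges are IAO charges.

Start with the atoms that must meet, N6 with C7 and N1 with C9: where do they stand at the opening of the stretch in which the bonds change? 1% of the way along the stretch of the path in which the bonds change, the electronic energy at B3LYP-D3(BJ)/def2-SVP in the gas phase lies 14.3 kcal/mol above the complex of the two partners; N6-C7 measures 2.50 Å (bond order 0.06), N1-C9 measures 2.47 Å (0.07). Where does the transition state lie? The transition state is reached at 30% of the stretch of the path in which the bonds change. And how high is it? The climb to it comes out as a barrier of 20.9 kcal/mol at B3LYP-D3(BJ)/def2-SVP in the gas phase, in electronic energy, above the complex of the two partners. Beside that value stands a barrier of 25.0 kcal/mol at ωB97M-V/def2-TZVP//B3LYP-D3(BJ)/def2-SVP in the gas phase, in electronic energy, above the complex of the two partners. How far have N6-C7 and N1-C9 changed at the transition state? At the transition state the two forming bonds stand, on average, at 23% of their change in bond order; under 40% counts as early and over 60% as late, so it is early; the per cent of the stretch measures something else, the place on the way. Along the path the bonds change in one stage.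

What lengths and bond orders do N6-C7 and N1-C9 reach at the close of that stretch? 99% of the way along the stretch of the path in which the bonds change, the electronic energy at B3LYP-D3(BJ)/def2-SVP in the gas phase lies 45.0 kcal/mol below the complex of the two partners; N6-C7 measures 1.46 Å (bond order 1.15), N1-C9 measures 1.38 Å (1.29). The path goes on beyond the point at 99% of that stretch: the energy there is still 17.5 kcal/mol above the minimum at the product end of the path. The path as a whole carries a -62.5 kcal/mol reaction energy at B3LYP-D3(BJ)/def2-SVP in the gas phase, in electronic energy, between the minima at the two ends of the path.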